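`C[C@:2]1(C2CCC2)[CH2:9][N:8]1[N:4]=O`

Let us look at the board. The molecule holds a three-membered ring of two carbons and one nitrogen. C2 carries a methyl group and a cyclobutyl group, C9 is a plain methylene end, and the ring nitrogen N8 carries the nitroso group through N4. Here is the step as drawn: `C[C@:2]1(C2CCC2)[CH2:9][N:8]1[N:4]=O>>C[C:2](C1CCC1)=[CH2:9].O=[N+:4]=[N-:8]`. As drawn, from left to right, this step is a cheletropic loss of nitrous oxide from an N-nitrosoaziridine. Reading the drawing, C2-N8 breaks and C9-N8 breaks, C2-C9 rises to a double bond, and N8-N4 rises to a double bond. The two ring carbons differ in what they carry. A word on terms: by bond order is meant the Wiberg bond order in the IAO basis, by charge the IAO charge, at B3LYP-D3(BJ)/def2-SVP.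

Now our questions. Do the two ring bonds to N8 stretch evenly, or does one run ahead of the other? Where between reactant and product does the saddle point lie? How high is the climb?

We take the ring bonds as our baseline: C2-N8 measuring 1.45 Å at the reactant end of the path and C9-N8 measuring 1.44 Å. The saddle point has C2-N8 at 2.03 Å and C9-N8 at 1.56 Å at the transition state. In the same structure we find a bond order of 0.38 for C2-N8 and a bond order of 0.81 for C9-N8. C2-N8 has made 58% of its change in bond order, and C9-N8 has made 15% of its change in bond order. Along the path C9-N8 lags behind C2-N8. And the two bonds that the drawing shows gaining order? Here we see a bond order of 1.14 for C2-C9 at the transition state and a bond order of 1.46 for N8-N4. As for the position on the path, the saddle point is early, and the path runs in one stage.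

How does charge shift between the two ends of the stretching bond? The calculation places 0.14 e on C2 at the reactant end of the path and 0.19 e on C2 at the transition state. For the ring nitrogen we have -0.14 e on N8 at the reactant end of the path and -0.28 e on N8 at the transition state.

That leaves the energies. To be clear on terms again, what follows is free energy (harmonic, 1 atm) at ωB97M-V/def2-TZVP on geometries from B3LYP-D3(BJ)/def2-SVP in the gas phase wherever nothing else is named, with each barrier counted from the reactant at its lowest located minimum. The climb comes out as a barrier of 22.7 kcal/mol in free energy (harmonic, 1 atm) above the reactant at its lowest located minimum at ωB97M-V/def2-TZVP//B3LYP-D3(BJ)/def2-SVP in the gas phase. The step closes with a reaction energy of -32.4 kcal/mol in free energy (harmonic, 1 atm) between the separate, relaxed molecules of the two sides at ωB97M-V/def2-TZVP//B3LYP-D3(BJ)/def2-SVP in the gas phase.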